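Which bonds change in this step? `[Pd+:3]<-1<-2(<-[P:5](CCC[P:2]1(C)C)(C)C)(<-[CH2:6]=[CH2:4]2)[c:1]1c([nH]c(=O)n(C[C@]2(C)CC[C@H](CO)C2(C)C)c1)=O>>[Pd+:3]<-1<-2(<-[P:5](C)(CCC[P:2]2(C)C)C)[CH2:4][CH2:6][c:1]21c(=O)[nH]c(n(c2)C[C@]1(C(C)(C)[C@@H](CO)CC1)C)=O`. As drawn, C1-C6 forms, Pd3-C6 breaks, Pd3-C1 loosens, Pd3-C4 goes from a dative to a single bond and C4-C6 drops from a double to a single bond. As drawn, the step is an insertion of an alkene into a bond between cationic palladium and an aryl carbon. On the metal sit the alkene C4-C6, held side-on, and C1, a carbon of a uracil ring bonded to a carbonyl carbon. Behind the geometries and energies stands a neural network potential, OrbMol v2. In the starting complex Pd3 bears bis(dimethylphosphino)propane, and its atoms P2 and P5 complete a six-membered ring with the metal. One ring nitrogen of the uracil carries a methylene group that leads to a five-membered carbon ring with methyl and hydroxymethyl groups. This is one step of the cycle, from a complex taken as already formed. The complex is a singly charged cation, taken without a counterion.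

The forecaster was given the structures, the type of step, the method and a remark on the start, but no number. The forecaster took C1 for an electron-poor, vinyl-like carbon beside a carbonyl (probably mistaking its polarity, as this is the electron-rich carbon of a uracil), with a directional orbital and a ring pi system that stayed attached to the metal as the new bond formed, and it judged the migration easy. The cationic metal, it reasoned, made the alkene a good electrophile, while the firm hold of the phosphine-bound metal on the alkene raised the cost somewhat. The moderate bite of the chelate neither compressed nor greatly opened the site, and the forecaster settled on an ordinary barrier. It dismissed the bulky terpene-like group as remote from the reacting centre and the hydroxyl as too far away to take part. It pictured the top as a planar arrangement of Pd3, C1, C6 and C4, fairly early to central, with the metal keeping contact with C1 and that bond stretching only modestly. In the product it saw a carbon-carbon sigma bond and an alkyl bond traded for an alkene hold and an aryl bond, but also a coordinatively poor T-shaped cation that the remaining contact with C1 only partly rescued, and it settled on moderate exothermicity in the gas phase.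

The calculation begins with the arrangement around the metal. The alkene starts in the plane of the other ligands, so no turn from an upright form is in the barrier. At the start C1 stands across Pd3 from P5, at the end C4 from P2; rearranged forms were not computed. At the outset the angle C1-Pd3-C4 is 107°, at the top 89°. Turning to the new bond, C1-C6 goes from 2.68 Å through 2.05 Å at the top to 1.52 Å, and the forecast of 2.00 Å for C1-C6 at the transition state came out 0.05 Å too short. At the top C4-C6 comes to 1.42 Å; it is 1.35 Å at the outset and 1.52 Å at the finish. Pd3-C1 runs from 2.06 Å at the outset to 2.13 Å at the top, and on Pd3-C1 at the transition state the forecaster offered 2.17 Å, which is 0.04 Å too long. C1 stays on Pd3 at the end in a looser hold, drawn as an arrow. At the outset Pd3-C6 is 2.36 Å, at the top 2.42 Å, at the finish 2.67 Å. At the top Pd3-C4 is 2.13 Å, at the finish 2.06 Å. Pd3-P5 comes to 2.29 Å at the top, against 2.36 Å at the outset and 2.23 Å at the finish. Pd3-P2 is 2.30 Å at the top, against 2.27 Å at the outset and 2.38 Å at the finish.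

OrbMol v2 aims to copy ωB97M-V/def2-TZVPD; a small network taught at this level on similar steps corrected its electronic energies. The energies of the step come next. Barriers are counted from the starting form, in gas-phase electronic energy. The insertion passes over an 8.5 kcal/mol barrier. One initial conformer stands behind the barrier. For the barrier the forecast stood at 15.0 kcal/mol, 6.5 kcal/mol too high. The second minimum sits 16.1 kcal/mol below the first, and the forecast of -11.0 kcal/mol for end minus start came out 5.1 kcal/mol too high.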